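`CC(C)(C)OC[C@@:7]1(F)[N:3]=[N:5]1`

Two bonds have to break, C7-N3 and C7-N5, and both belong to the same carbon: `CC(C)(C)OC[C@@:7]1(F)[N:3]=[N:5]1>>CC(C)(C)OC[C:7]F.[N:3]#[N:5]`.

As drawn, from left to right, this step is a loss of dinitrogen from a diazirine to a carbene.

What is the molecule on the left? `CC(C)(C)OC[C:7]1(F)[N:3]=[N:5]1` holds a three-membered ring of C7, N3 and N5. Inside that ring, N3 and N5 are joined by a double bond, and each of them is joined to C7 by a single bond. The drawing puts a formal charge on none of its atoms.

What else sits at the reacting atoms? C7 bears a fluorine atom and a methylene group, and that methylene group leads through an ether oxygen to a tert-butyl group. Neither nitrogen bears a substituent.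

What stands on the right? There are two separate molecules. `CC(C)(C)OC[C:7]F` is the one that keeps C7: with C7-N3 and C7-N5 gone, C7 has two bonds in place of four, and two of its valence electrons stand in no bond. It is drawn neutral.

And the nitrogen atoms? They stand in `[N:3]#[N:5]`, a molecule of two atoms with no carbon attached, and N3-N5 is drawn there as a triple bond. No bond between atoms that were apart is new on the product side.

The level is B3LYP-D3(BJ)/def2-SVP in the gas phase, for geometries and harmonic frequencies too; in this class one molecule becomes two; for both reaction energies the reactant side's energy is taken off the product side's: a difference between the separate, relaxed molecules of the two sides.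

A correction of -4.5 kcal/mol leads from this step's reaction energy of 14.0 kcal/mol in electronic energy to 9.5 kcal/mol with zero-point energy.

The correction is a change in zero-point energy, the energy that every vibration keeps even at absolute zero: one molecule ends as two, so some vibrations have turned into free motion, and the product side holds less zero-point energy.

Leaving the class aside and counting all 8,144 computed steps in which one molecule becomes two, none larger than 24 non-hydrogen atoms, around a median of -3.8 kcal/mol, four in five of the corrections lie from -5.0 kcal/mol to -2.4 kcal/mol; without a class to go by, the estimate is the electronic reaction energy less 3.8 kcal/mol, give or take 1.4 kcal/mol.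

-4.1 kcal/mol is the median correction of 107 counted steps of this one class; four in five of them lie from -4.4 kcal/mol to -3.2 kcal/mol; this step's own correction lies under that range.

The class's rule gives a further step's reaction energy with zero-point energy as its electronic reaction energy less 4.1 kcal/mol, give or take 0.9 kcal/mol (how far that range reaches from its median); it is the correction's spread that the margin measures: how accurate the reaction energy is at this level is another matter.

The coarser rule, worked on this step, gives 10.2 kcal/mol where the calculation has 9.5 kcal/mol: 0.7 kcal/mol apart, inside the coarser rule's margin of 1.4 kcal/mol.

Worked with the class's median, 14.0 kcal/mol less 4.1 kcal/mol comes to 9.9 kcal/mol, 0.4 kcal/mol from the computed 9.5 kcal/mol, inside the class's margin of 0.9 kcal/mol; the nearer estimate is the class's; since the class's margin is the longer side of the class's range, a step beyond the end nearer the median can still lie inside that margin. With the geometries unchanged, a better level, ωB97M-V/def2-TZVP, gives this step an electronic reaction energy of +6.9 kcal/mol.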